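`COC(=O)C[N+:9](=[CH2:4])[O-:2].FC(F)C[C:8]#[CH:5]`

Two bonds have to be made, C4-C8 and O2-C5, in `COC(=O)C[N+:9](=[CH2:4])[O-:2].FC(F)C[C:8]#[CH:5]>>COC(=O)C[N:9]1[CH2:4][C:8](CC(F)F)=[CH:5][O:2]1`.

The step drawn here, read from left to right, is a 1,3-dipolar cycloaddition of a nitrone to an alkyne.

What has to go? No pair of bonded atoms comes apart. C4-N9 drops to a single bond, and C8-C5, a triple bond on the left, is a double bond on the right.

What are the two molecules on the left? `[CH2:4]=[N+:9]([O-:2])CC(=O)OC` is the nitrone: N9 carries a formal positive charge, O2 a formal negative one, and N9 also bears a methylene joined to a methyl ester group. `C#CCC(F)F` is the alkyne, with one terminal carbon and one internal carbon.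

What stands at the carbons that take the new bonds? C4 is a methylene end with its two hydrogens. C5 is the terminal alkyne carbon and has one hydrogen. C8 bears the difluoroethyl group, a methylene joined to a carbon with two fluorines and one hydrogen.

What is the molecule on the right? `COC(=O)C[N:9]1[CH2:4][C:8](CC(F)F)=[CH:5][O:2]1` is a ring of five atoms, running N9, C4, C8, C5, O2 and back to N9. It carries no formal charges.

Each reaction energy is taken between the separate, relaxed molecules of the two sides; the comparison is of electronic energies in the gas phase; the two levels differ in how the energy is computed, not in the structures: the geometries are those of B3LYP-D3(BJ)/def2-SVP.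

At M06-2X/def2-TZVP this step's reaction energy is -52.5 kcal/mol; at ωB97M-V/def2-TZVP it is -54.7 kcal/mol, a shift of -2.2 kcal/mol.

Among the 416 steps counted for this class, the shift has its median at -2.8 kcal/mol; -3.7 kcal/mol to -1.9 kcal/mol holds eight of ten; this step is among those counted and lies inside that span.

As to a further step of the class, the estimate of the reaction energy at ωB97M-V/def2-TZVP is the value at M06-2X/def2-TZVP less 2.8 kcal/mol, with a margin of 0.9 kcal/mol (how far that span reaches from its median); the margin tells how well the one level can stand in for the other in this class, not how accurate either is.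

Worked on this step, -52.5 kcal/mol less 2.8 kcal/mol makes -55.3 kcal/mol, where ωB97M-V/def2-TZVP gives -54.7 kcal/mol, 0.6 kcal/mol away, inside the margin.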